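At the reactant end of the path, before any bond has started to change, there are two separate molecules, each with its drawn bonding intact. The reaction as drawn runs `C[N-:2][N+:3]#[C:4]C(F)(F)F.CC[C:8](C)=[CH2:1]>>CC[C@:8]1(C)[C:4](C(F)(F)F)=[N:3][N:2](C)[CH2:1]1`. The step drawn here, read from left to right, is a 1,3-dipolar cycloaddition of a nitrile imine to an alkene.

The nitrile imine is `C[N-:2][N+:3]#[C:4]C(F)(F)F`, an open chain in which N2 is joined to N3 and N3 is joined to C4. N2 carries a formal negative charge and a methyl group. N3 carries a formal positive charge and no substituent, and a triple bond links it to C4. C4 bears a trifluoromethyl group, which places three fluorine atoms on the carbon next to this reacting atom. The alkene is `[CH2:1]=[C:8](C)CC`, and its double bond joins C8 and C1. C1 is a methylene end, with two hydrogens and no other substituent. C8 bears a methyl group and an ethyl group, and it has no hydrogen.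

Two bonds form in this step. C4-C8 forms between the substituted carbon of the alkene and the carbon of the nitrile imine that bears the trifluoromethyl group. N2-C1 forms between the methylated nitrogen and the methylene end. Of the drawn multiple bonds, C8-C1 drops to a single bond and C4-N3 drops to a double bond. N2 and N3 remain joined, and every atom of both molecules stays in the product. At the saddle point the reacting atoms form a ring of five atoms: C4, C8, C1, N2 and N3.

The product is `CC[C@@:8]1(C)[CH2:1][N:2](C)[N:3]=[C:4]1C(F)(F)F`, a neutral molecule with no formal charges. Its ring runs from C8 to C4, on to N3, N2 and C1, and back to C8. C4 carries the trifluoromethyl group and a double bond to N3. N2 keeps its methyl group and has single bonds to N3 and C1. C1 is now a ring methylene between N2 and C8. C8 has four different neighbours, namely the methyl group, the ethyl group, C4 and C1, and it is a stereocentre with one configuration drawn.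

A bond's progress is the share made of its change in Wiberg bond order from end to end of the path; the energies, electronic, in the gas phase, at B3LYP-D3(BJ)/def2-SVP, count from the complex of the two partners. The barrier comes to 10.2 kcal/mol, the reaction energy to -62.2 kcal/mol. The saddle point has C4-C8 at 2.36 Å (bond order 0.23) and N2-C1 at 2.42 Å (bond order 0.21). The 273 steps of its class, computed alike, have a median of 23% for how far the two forming bonds have come at the saddle point, and eight of ten lie between 19% and 26%; here it is 23% on the mean: this step lies inside that span. Up to a reaction energy of -56.0 kcal/mol, their median, these steps make up the more downhill half, with saddle points at a median of 22%; the other half at 25%: in this class the bonds have come less far at the saddle points of the more downhill steps; this step is of the more downhill half. Beside two other classes computed alike, from the most downhill on, each with its median reaction energy and the median of how far the bonds have come at its saddle points: this step's class, 273 steps: -56.0 kcal/mol, 23%; a 1,3-dipolar cycloaddition of a sulfine (a thiocarbonyl oxide) to an alkene, 299 steps: -30.6 kcal/mol, 37%; a retro-hetero-Diels-Alder loss of carbon dioxide from a 3,6-dihydro-2-pyranone to a diene, 409 steps: -0.4 kcal/mol, 53%. On a next step of this step's class allow for 4 points to either side of the class's median: eight of ten or more of its steps lie within that; less far the more downhill that next step is. At the more reliable ωB97M-V/def2-TZVP the median reaction energy for the 1,3-dipolar cycloaddition of a sulfine to an alkene would be about -27 kcal/mol in place of -30.6 kcal/mol.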